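The forecaster could see the two reactants, `C=CC` and `CN1CC1N`, the single product `[H]/N=C\CN(C)C(C)C`, and the list of bonds that change. It could see no length, no bond order and no energy from the calculation. The labelled reaction is `C[CH:4]=[CH2:3].C[N:8]1C[CH:5]1[NH2:2]>>[H]/[N:2]=[CH:5]\C[N:8](C)[CH:4](C)[CH3:3]`.

Read off the drawings, the job is this. The ring nitrogen N8 of the three-membered ring gets a new bond to the alkene carbon that bears the methyl group, so C4-N8 forms. The hydrogen H2 of the amino group goes to the terminal alkene carbon, so C3-H2 forms and N2-H2 breaks. The ring bond N8-C5 breaks. In the product C5-N2 is drawn as a double bond and C4-C3 as a single bond. The reacting atoms make up a ring of six at the transition state.

On the barrier, the forecaster reasoned that a plain alkene would be a poor partner for an attacking amine. It expected negative charge to build on C3 with nothing there to take it up. It thought the amino hydrogen only weakly acidic, and it expected extra cost from placing nitrogen on the carbon next to the methyl group. Against that, the forecaster reasoned that opening the small ring should give energy back and should bring the barrier down from what additions of this type would otherwise need.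

On the hydrogen, the forecaster expected the changes among the heavy atoms to come first, and it pictured C3 then pulling H2 over. Because it expected the step to release energy, it guessed that H2 would still sit closer to N2 than to C3, with the bond to nitrogen stretched. From that position of the hydrogen and from the expected release of energy, the forecaster concluded that the transition state would be early.

The RGD1 data set gives the saddle point and the energies: electronic energies at B3LYP-D3/TZVP in the gas phase, each side as the set optimised it, each molecule on its own. Ours, on the set's geometries, are the bond orders (Wiberg, IAO basis) and the IAO charges, at B3LYP-D3(BJ)/def2-SVP. The set assigned the saddle point to this reaction with a trained classifier, and it reports no path followed from it at a DFT level.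

At the carbon end of the hydrogen transfer the optimised saddle point has C3-H2 at 1.33 Å at the transition state. For that distance, the forecast of 1.50 Å for C3-H2 is 0.17 Å longer than the calculated value. At the nitrogen end the geometry shows N2-H2 at 1.39 Å. The forecast of 1.23 Å for N2-H2 is 0.16 Å shorter than the calculated value.

The two bonds at N8 come out as C4-N8 at 2.53 Å and N8-C5 at 2.14 Å. On how far each of these has changed: C4-N8 has made 31% of its change in bond order, and N8-C5 has made 69% of its change in bond order. For the two bonds to hydrogen, C3-H2 has made 51% of its change in bond order, and N2-H2 has made 58% of its change in bond order. The guess that the changes among the heavy atoms would come first holds for N8-C5 but not for C4-N8, which lags behind both bonds to hydrogen. Over the whole set, on average the four forming and breaking bonds stand at 52% of their change in bond order. As to the look of the saddle point, the blind forecast that the transition state would be early does not hold: the transition state is central.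

Now the energies. The step comes with a -33.2 kcal/mol reaction energy. The way back has a reverse barrier above the product that comes to 81.0 kcal/mol. In the forward direction the calculation gives a 47.8 kcal/mol barrier above the separate reactants. Set beside that number, the blind forecast of 42.0 kcal/mol for the barrier lies 5.8 kcal/mol under the calculated value. A second calculation, at the more reliable ωB97M-V/def2-TZVP//B3LYP-D3(BJ)/def2-SVP and with each molecule at its lowest located minimum, gives this step a forward barrier of 58.0 kcal/mol.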